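`C(=O)(C1=C(OC(C)=C(C(=O)OC)[C@H:9]1c1ccc(Cl)cc1)C)C.C1(=O)c2c(cccc2)C([N:3]1[O:6])=O`

The forecaster thought first of the ring carbon C9 and how weakly it should hold its hydrogen.

The reaction as drawn is `C(=O)(C1=C(OC(C)=C(C(=O)OC)[C@H:9]1c1ccc(Cl)cc1)C)C.C1(=O)c2c(cccc2)C([N:3]1[O:6])=O>>c1cc(ccc1[C:9]1C(C(OC)=O)=C(C)OC(C)=C1C(=O)C)Cl.C1(=O)[N:3]([OH:6])C(=O)c2ccccc21`. The forecaster saw the structures, the bonds that change, the method and the questions, but no number. Read left to right, the step is a hydrogen atom transfer to the phthalimide N-oxyl radical.

What should the bond at C9 be worth? The forecaster reasoned that a radical at C9 could delocalize into the aryl ring, both alkene units and both carbonyl groups (a mistake for the carbonyl groups, which are only cross-conjugated with the radical). That carbon-hydrogen bond should therefore be quite weak. The forecaster judged the new oxygen-hydrogen bond of the hydroxy imide to be fairly strong.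

How high should the barrier be? The forecaster argued that the oxyl was electrophilic and that the two carbonyl groups made the hydrogen less hydridic. That should weaken the favourable polar contribution. The forecaster reasoned that the delocalization would develop fully only once C9 turned planar. The barrier should therefore stay clear of very small values.

How far should the two bonds be stretched at the transition state? The forecaster expected the transfer between carbon and oxygen to be not far from symmetric. It reasoned that the forming bond should be slightly more extended relative to its product value than the breaking bond relative to its reactant value.

Now the calculation. The zero is the complex of the two partners, with gas-phase electronic energy. OrbMol v2 (a neural network potential) yielded the energies and structures. The potential imitates ωB97M-V with def2-TZVPD. Every electronic energy carries a correction from a small network taught on related steps at the potential's target DFT level.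

What is the energy balance of the step? It stands at a reaction energy that comes to -2.4 kcal/mol, from start to end of the path, with the products still together as one complex.

And how high is the climb? The calculation yields a 17.6 kcal/mol barrier: the blind guess of 9.0 kcal/mol for the barrier ended up 8.6 kcal/mol too low. The start is one located arrangement of the partners, in one conformer, which need not be the lowest.

What happens to the bond between nitrogen and the oxyl oxygen? The optimised structures have N3-O6 of length 1.25 Å at the reactant end, N3-O6 at 1.32 Å at the saddle point and N3-O6 at 1.36 Å at the end of the path.

Next, the breaking bond. The computed geometries show C9-H9 at 1.09 Å in the path's first minimum and C9-H9 at 1.26 Å in the transition state. The guess of 1.27 Å for C9-H9 proved 0.01 Å too long.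

Last, the forming bond. Here the geometries have an H9-O6 length of 0.98 Å at the product end and H9-O6 at 1.33 Å at the saddle. The forecast of 1.26 Å for H9-O6 lay 0.07 Å too short. The electronic energies hold no zero-point energy, while a hydrogen moves in this step.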